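`C1[N:2]=[N:6]1.N[C:9](O)=[O:8]`

Two bonds have to be made: N6-C9 forms and N2-O8 forms. No bond of the drawn structures is broken outright. C9-O8 drops to a single bond, and N2-N6 drops to a single bond.

Which molecules bring these atoms? The three-membered ring `C1[N:2]=[N:6]1` carries N2 and N6, joined by a double bond and bridged by one carbon. The second molecule, `N[C:9](O)=[O:8]`, carries the carbonyl group made of C9 and O8, and C9 also holds an amino group and a hydroxyl group. In the product `N[C:9]1(O)[O:8][N:2]2C[N:6]21` a new ring of four atoms shares its N2-N6 edge with the old ring of three.

What does the saddle point look like? The reacting atoms N2, N6, C9 and O8 form a ring of four atoms there. Its geometry, and those of the minima on both sides, were found at B3LYP-D3(BJ)/def2-SVP in the gas phase; every other level is a single point on these structures.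

How high is the climb, and how does the number move when the level changes? For what comes next, energies are given in electronic energy at B3LYP-D3(BJ)/def2-SVP in the gas phase, unless something else is named, and a barrier is counted from the separated molecules. The geometry's own level gives a barrier of 73.5 kcal/mol in electronic energy above the separated molecules at B3LYP-D3(BJ)/def2-SVP in the gas phase.

What do the other levels give for the barrier? The calculation gives a barrier of 77.2 kcal/mol in electronic energy above the separated molecules at B3LYP/def2-SVP//B3LYP-D3(BJ)/def2-SVP in the gas phase. Next comes a barrier of 79.2 kcal/mol in electronic energy above the separated molecules at M06-2X/def2-TZVP//B3LYP-D3(BJ)/def2-SVP in the gas phase. The remaining level gives a barrier of 76.5 kcal/mol in electronic energy above the separated molecules at ωB97M-V/def2-TZVP//B3LYP-D3(BJ)/def2-SVP in the gas phase.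

Which way does each level move the number against the geometry's own level? By the calculation, going from B3LYP-D3(BJ)/def2-SVP to B3LYP/def2-SVP//B3LYP-D3(BJ)/def2-SVP, in electronic energy in the gas phase, raises the barrier, counted from the separated molecules, by 3.8 kcal/mol. In turn, going from B3LYP-D3(BJ)/def2-SVP to M06-2X/def2-TZVP//B3LYP-D3(BJ)/def2-SVP, in electronic energy in the gas phase, raises the barrier, counted from the separated molecules, by 5.7 kcal/mol. Finally, going from B3LYP-D3(BJ)/def2-SVP to ωB97M-V/def2-TZVP//B3LYP-D3(BJ)/def2-SVP, in electronic energy in the gas phase, raises the barrier, counted from the separated molecules, by 3.1 kcal/mol.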